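Across the arrow of `C/[N:3]=[C:5](\C)[CH-:1][N+:7]#[C:6]c1ccc(Br)cc1>>C[n:3]1[c:5](C)[cH:1][n:7][c:6]1-c1ccc(Br)cc1`, a methyl group sits on N3 and a para-bromophenyl group sits on C6, and these are the two atoms that become bonded. The step drawn here, read from left to right, is a ring closure of a C-imidoyl nitrile ylide to an imidazole.

The molecule on the left is an open chain with two formal charges, minus on C1 and plus on N7. C1 bears one hydrogen, and C5 bears a methyl group of its own. N3 is doubly bonded to C5, and N7 is triply bonded to C6. The two ends of the chain are therefore N3 with its methyl group and C6 with its aryl group.

The molecule on the right is a five-membered ring with two nitrogens and no formal charges. The one new bond is C6-N3, and it closes the ring. No bond breaks outright. The other changes appear when the product is written with alternating single and double bonds. C5-N3 drops to a single bond, C1-C5 rises to a double bond, and C6-N7 goes from a triple to a double bond. On the product side, N3 is a ring nitrogen with three bonds, and N7 is a ring nitrogen with two bonds and no group on it. C6 is the ring carbon between the two nitrogens.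

Throughout this class one molecule becomes another; both reaction energies are differences between the reactant and the product, each at its lowest located minimum, product side less reactant side; the level is B3LYP-D3(BJ)/def2-SVP in the gas phase, for geometries and harmonic frequencies too; each species counts as an ideal gas at 1 atm, 298.15 K. For this step the calculation gives a reaction energy of -60.7 kcal/mol in electronic energy and of -55.1 kcal/mol in free energy: its correction is +5.6 kcal/mol. Of this correction +2.2 kcal/mol is zero-point energy and thermal enthalpy and +3.4 kcal/mol the entropy term. Class aside, over 14,077 computed steps in which one molecule becomes another, none larger than 26 non-hydrogen atoms, the median correction is 0.0 kcal/mol, four in five from -1.7 kcal/mol to +2.8 kcal/mol; where no class is known, nothing is added to the electronic reaction energy; keep a margin of 2.8 kcal/mol. Narrowed to this class (43 counted steps) the median correction is +4.9 kcal/mol and four in five fall between +4.0 kcal/mol and +5.7 kcal/mol; this step lies inside that range. On a further step of the class the estimate of the reaction energy in free energy is its electronic reaction energy plus 4.9 kcal/mol, give or take 0.9 kcal/mol, as far as that range reaches from the median; both margins are on the correction between the two kinds of energy, neither on the level's own error. Here the rule by the count of molecules leaves -60.7 kcal/mol as it stands, and the calculation gives -55.1 kcal/mol: a gap of 5.6 kcal/mol, outside that rule's margin of 2.8 kcal/mol. With the class's median instead, -60.7 kcal/mol plus 4.9 kcal/mol makes -55.8 kcal/mol, 0.7 kcal/mol away from the computed -55.1 kcal/mol, inside the class's margin of 0.9 kcal/mol; on this step the class's rule is the closer of the two.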